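`CO[C:1](=O)[C@@:8]1(C)[CH:7]=[CH:9][CH:5]=[C:3]1OC(C)C>>CO[C:1](=O)[C@@H:7]1[C:8](C)=[C:3](OC(C)C)[CH:5]=[CH:9]1`

`COC(=O)C[C:3]1=[CH:5][CH:9]=[CH:7][C@:8]1(C)[C:1](=O)OC>>COC(=O)C[C:3]1=[C:8](C)[C@@H:7]([C:1](=O)OC)[CH:9]=[CH:5]1`

The pair shown is made of two reactions of a single class: from left to right as drawn, a [1,5]-sigmatropic shift of an acyl group around a cyclopentadiene ring each time.

The isopropoxy member and the (methoxycarbonyl)methyl member share one labelled frame: a five-membered carbon ring of C3, C5, C9, C7 and C8, a methyl group and a methyl ester group whose carbonyl carbon is C1. On the left-hand side of each reaction stands a cyclopentadiene in which C8 carries both the methyl group and the ester group, with four carbon neighbours. On the right-hand side stands a cyclopentadiene in which C7 carries the ester group and a hydrogen atom, while C8 carries the methyl group alone. In both reactions C1-C7 forms and C1-C8 breaks. C8-C3 and C9-C5 each rise to a double bond; C7-C9 and C5-C3 each drop to a single bond. The one group changed is the substituent on C3: an isopropoxy group, bonded through oxygen, in the isopropoxy member, and a (methoxycarbonyl)methyl group, bonded through its methylene carbon, in the (methoxycarbonyl)methyl member. C3 belongs to C8-C3 and C5-C3, so the group sits on an atom whose bonds change. On the left-hand side it also sits next to C8, the atom bonded to C1. On the right-hand side it stands two ring bonds from C7, the atom bonded to C1, by way of C8.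

The structures of reactants and products were optimised once, at B3LYP-D3(BJ)/def2-SVP, and both levels use them; the four reaction energies are electronic energies, computed for the gas phase; both reaction energies are defined alike: the difference between the reactant and the product, each at its lowest located minimum, with the left-hand side subtracted; lower means more negative or less positive, and a lower member is named only where the two differ by more than 1.0 kcal/mol.

For the reaction energy at B3LYP/def2-SVP the calculation returns -0.9 kcal/mol for the isopropoxy member and -3.2 kcal/mol for the (methoxycarbonyl)methyl member; the two differ by 2.3 kcal/mol, with the (methoxycarbonyl)methyl member the lower.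

At B3LYP-D3(BJ)/def2-SVP the isopropoxy member shows a reaction energy of -0.2 kcal/mol, the (methoxycarbonyl)methyl member one of 0.6 kcal/mol: too close to call, the difference being 0.8 kcal/mol.

The difference, the (methoxycarbonyl)methyl member's reaction energy less the isopropoxy member's, is itself a reaction energy: that of a formal exchange, the (methoxycarbonyl)methyl member's reaction run forwards and the isopropoxy member's run backwards.

The isopropoxy member's reaction energy shifts by +0.7 kcal/mol between B3LYP/def2-SVP and B3LYP-D3(BJ)/def2-SVP; the (methoxycarbonyl)methyl member's shifts by +3.8 kcal/mol; the difference was -2.3 kcal/mol and becomes +0.8 kcal/mol: a change of 3.1 kcal/mol.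

In this class, where 155 pairs of 129 reactions are counted, one reaction energy shifts by 0.9 kcal/mol and a pair's difference by 0.3 kcal/mol (median sizes); in eight pairs out of ten the difference changes by 0.8 kcal/mol at most; for the 77 pairs that can be ranked at B3LYP/def2-SVP, the ranking at B3LYP-D3(BJ)/def2-SVP is the same in 66, reversed in none and too close to call in 11; this pair was itself counted.

In the case of one more pair from this class, the difference at B3LYP/def2-SVP serves as the estimate at B3LYP-D3(BJ)/def2-SVP, to within 0.8 kcal/mol eight times out of ten; the lower member stays the lower in 66 of 77 pairs that can be ranked; the 0.3 kcal/mol of a difference compares with 0.9 kcal/mol for a reaction energy on its own: at least double; whether either level is right in itself, these counts do not say.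

Carried over unchanged, this pair's difference would be off by 3.1 kcal/mol, outside the 0.8 kcal/mol allowed; and a ranking is possible at B3LYP/def2-SVP (the (methoxycarbonyl)methyl member lower) but not at B3LYP-D3(BJ)/def2-SVP.

How often such an estimate holds was counted on some computed cases of the class; for further cases it may hold less often.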